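Start at the reactant end of the path, with the two molecules as drawn: `C/[N:6]=[N+:3](\C)[N-:8]C(=O)CC#N.FC(F)[C:9]#[CH:5]>>C[N:6]1[N:3](C)[N:8](C(=O)CC#N)[CH:5]=[C:9]1C(F)F`. On the left stands a chain of three nitrogens, N6, N3 and N8. N6 carries a methyl group and is double-bonded to N3. N3 carries the second methyl group and the formal plus charge. N8 carries the formal minus charge and a carbonyl group, and behind that carbonyl sit a methylene and a cyano group. The other molecule is a terminal alkyne: C5 holds the hydrogen and C9 holds the difluoromethyl group. The step drawn here, read from left to right, is a 1,3-dipolar cycloaddition of an azimine to an alkyne.

Now read the right-hand side. The labels pair N6 with C9 and N8 with C5, so two bonds must form, and the two ends of the nitrogen chain close onto the two alkyne carbons. The product as drawn has a five-membered ring made of N6, N3, N8, C5 and C9, with no formal charges left. N6-N3 drops to a single bond. C9-C5 goes from a triple bond to a double bond. The carbonyl, the cyano group and the difluoromethyl group stay as drawn.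

That leaves what a drawing cannot tell anyone who wants to run this. How high is the climb? Where along the path does the transition state lie? Do the two new bonds change together or one after the other? How much energy does the whole step give back?

Some bookkeeping comes first. Unless something else is named, an energy here is an electronic energy at B3LYP-D3(BJ)/def2-SVP in the gas phase, and a barrier is counted from the complex of the two partners. Also, by bond order is meant the Wiberg bond order in the IAO basis.

The things to watch are the two gaps that have to close, N6 to C9 and N8 to C5, and the energy that goes with them. In the calculation, at 1% of the stretch of the path in which the bonds change the electronic energy at B3LYP-D3(BJ)/def2-SVP in the gas phase is 6.1 kcal/mol above the complex of the two partners, with N6-C9 at 2.66 Å (bond order 0.06), N8-C5 at 2.55 Å (0.06).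

Next comes the top of the climb. Where does it stand on that stretch? The transition state lies at 44% of the stretch of the path in which the bonds change. Judged by how far the bond changes have come, the transition state is early. The climb to that point comes out as a 14.0 kcal/mol barrier in electronic energy above the complex of the two partners at B3LYP-D3(BJ)/def2-SVP in the gas phase, and beside it stands a 16.5 kcal/mol barrier in electronic energy above the complex of the two partners at ωB97M-V/def2-TZVP//B3LYP-D3(BJ)/def2-SVP in the gas phase.

Now the question of sequence, which matters to anyone drawing the mechanism. Do both bonds change in one go, or is there a stop on the way? The path runs in one stage. N6-C9 is half changed at 59% of the stretch of the path in which the bonds change, and N8-C5 is half changed at 55% of that stretch.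

Past the transition state, look again at the same two gaps and at the energy. Then, at 77% of the stretch of the path in which the bonds change the electronic energy at B3LYP-D3(BJ)/def2-SVP in the gas phase is 6.2 kcal/mol below the complex of the two partners, with N6-C9 at 1.80 Å (bond order 0.79), N8-C5 at 1.64 Å (0.83). The point at 77% of that stretch is not the path's end: its energy stands 43.9 kcal/mol above the minimum at the product end of the path. The step has a reaction energy in electronic energy between the minima at the two ends of the path at B3LYP-D3(BJ)/def2-SVP in the gas phase that comes to -50.1 kcal/mol.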